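The forecaster could see the drawn structures, the bonds that change, the level and the medium; it could see no number of the calculation. All of its reasoning had to start from the drawing alone.

The step as drawn is `C=C/[CH:9]=[C:5](CC(=O)OC)\[CH:7]=[CH:1]/[CH3:2]>>C=C[CH2:9]/[C:5](CC(=O)OC)=[CH:7]\[CH:1]=[CH2:2]`. H2 sits on the methyl carbon C2 and ends up on C9, and the chain C2, C1, C7, C5, C9 joins the two ends. H2-C2 breaks and H2-C9 forms. As drawn, C2-C1 and C7-C5 rise to double bonds, while C1-C7 and C5-C9 drop to single bonds. C9 carries a vinyl group, and C5 carries a methylene group bearing the ester. The step drawn here, read from left to right, is a [1,5]-sigmatropic hydrogen shift.

What should this step cost, and what should its transition state look like? The forecaster reasoned that the vinyl group on C9 made the reactant a conjugated triene and that the product would keep only a diene and an isolated alkene. It concluded that the step should be uphill. The forecaster argued that the transition state should therefore lie late. It expected the breaking bond to C2 to be somewhat longer than the forming bond to C9. The forecaster reasoned that bending the chain into a cyclic array would cost energy, with the moving hydrogen only partly bonded at both ends. It expected the uphill balance to add a little further to the barrier.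

How high is the barrier? The setting, unless another is named: electronic energy, ωB97M-V/def2-TZVP//B3LYP-D3(BJ)/def2-SVP, the gas phase, with a barrier measured from the reactant at its lowest located minimum. Comparing the two ends of the step gives a reaction energy that comes to 2.8 kcal/mol between the reactant and the product, each at its lowest located minimum, in electronic energy at ωB97M-V/def2-TZVP//B3LYP-D3(BJ)/def2-SVP in the gas phase. For the climb itself, the barrier in electronic energy above the reactant at its lowest located minimum in the gas phase, always with the saddle point and the minima on both sides as optimised at B3LYP-D3(BJ)/def2-SVP, comes to 37.5 kcal/mol at B3LYP-D3(BJ)/def2-SVP, 41.7 kcal/mol at B3LYP/6-31G(d), 41.2 kcal/mol at M06-2X/6-31G(d), 40.8 kcal/mol at ωB97X-D/6-311+G(d,p) and 41.2 kcal/mol at ωB97M-V/def2-TZVP. The blind forecast of 36.0 kcal/mol for the barrier in electronic energy above the reactant at its lowest located minimum at ωB97M-V/def2-TZVP//B3LYP-D3(BJ)/def2-SVP in the gas phase turned out 5.2 kcal/mol too low.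

Does a continuum around the molecule move that height? Going from the gas phase to the SMD (solvation model based on density) continuum model of acetonitrile at B3LYP-D3(BJ)/def2-SVP, in electronic energy, moves the barrier, counted from the reactant at its lowest located minimum, by 0.2 kcal/mol: the two values count as about the same. Likewise, going from the gas phase to the SMD (solvation model based on density) continuum model of toluene at B3LYP-D3(BJ)/def2-SVP, in electronic energy, moves the barrier, counted from the reactant at its lowest located minimum, by 0.1 kcal/mol: the two values count as about the same.

What do the two bonds to the moving hydrogen measure? The calculation locates a saddle point with a single imaginary frequency of 1492i cm-1. The path starts with H2-C2 at 1.10 Å at the reactant end of the path and finishes with H2-C9 at 1.11 Å at the product end of the path. On the departing side, the optimised saddle point has H2-C2 at 1.40 Å at the transition state. The forecast of 1.46 Å for H2-C2 turned out 0.06 Å too long, which counts as a hit. On the receiving side, it has H2-C9 at 1.48 Å. The forecast of 1.40 Å for H2-C9 turned out 0.08 Å too short, which counts as a hit. The guess that the breaking bond would be the longer of the two does not hold, however: the forming bond is longer.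

What do the electrons do at that point? Charges are IAO charges and bond orders are Wiberg bond orders in the IAO basis, at B3LYP-D3(BJ)/def2-SVP. The two bonds to the hydrogen show a bond order of 0.48 for H2-C2 at the transition state and a bond order of 0.42 for H2-C9. Within the chain, the saddle point shows a bond order of 1.41 for C2-C1 and a bond order of 1.49 for C7-C5. The remaining two chain bonds show a bond order of 1.40 for C1-C7 and a bond order of 1.27 for C5-C9.

And the charges on the three atoms of the transfer? The moving hydrogen has a charge of 0.14 e on H2 at the reactant end of the path and a charge of 0.14 e on H2 at the transition state. The carbon it departs from has a charge of -0.39 e on C2 at the reactant end of the path and a charge of -0.35 e on C2 at the transition state. The carbon that receives it has a charge of -0.16 e on C9 at the reactant end of the path and a charge of -0.22 e on C9 at the transition state.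

Where, finally, does the saddle point stand between reactant and product? H2-C2 has covered 50% of the way to its product bond order, and H2-C9 has covered 45% of the way to its product bond order. On average the two forming and breaking bonds stand at 48% of their change in bond order. The calculation assigns a synchronicity of 0.95 at the transition state. Along the path the bonds change in one stage, and along the path H2-C2 and H2-C9 change together. The blind forecast that the transition state would be late does not hold: this is a central transition state.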